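Student: In `CC(=O)Oc1cccc([C:9]#[N+:2][S-:4])c1.C[CH:3]=[CH2:6]>>CC(=O)Oc1cccc([C:9]2=[N:2][S:4][C@H:3](C)[CH2:6]2)c1`, which bonds have to change, and how does the path run from the two partners to the ring?

Tutor: Let us begin with the bonds to be made, and take it slowly, one partner at a time. The nitrile sulfide brings C9, N2 and S4. The alkene brings C3 and C6, with the methyl group on C3 and two hydrogens on C6. Two bonds have to form, and each joins one end of the nitrile sulfide to one end of the alkene. C9-C6 forms between the carbon that carries the benzene ring and the methylene end of the alkene. S4-C3 forms between the terminal sulfur and the alkene carbon that carries the methyl group. As for bonds to be broken, the drawing marks none outright. What it does show is a change of order in two bonds that stay in place. C9-N2 is a triple bond on the left and a double bond on the right. C6-C3 drops to a single bond. Read the formal charges as well: on the left N2 carries a plus charge and S4 a minus charge, and on the right both are gone. The atoms C9, N2 and S4 stay linked in that sequence, and C3 and C6 lead back to C9, so a ring closes. The product as drawn holds a five-membered ring. The ester group on the benzene ring is drawn alike on both sides.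

The step drawn here, read from left to right, is a 1,3-dipolar cycloaddition of a nitrile sulfide to an alkene.

Now to the path itself. Along it, the level is B3LYP-D3(BJ)/def2-SVP in the gas phase and the energies are given in electronic energy, unless something else is named; a barrier is counted from the complex of the two partners. For the bonds, by bond order is meant the Wiberg bond order in the IAO basis, by charge the IAO charge.

The atom pairs to watch are C9 with C6 and S4 with C3. 1% into the stretch of the path in which the bonds change, the electronic energy at B3LYP-D3(BJ)/def2-SVP in the gas phase stands at 8.0 kcal/mol above the complex of the two partners; C9-C6 is 2.68 Å long (bond order 0.05), S4-C3 is 3.10 Å long (0.05).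

Where does the transition state lie? The transition state comes at 34% of the stretch of the path in which the bonds change, and judged by how far the bond changes have come, the transition state is early.

How high does it stand? The climb comes out as a barrier in electronic energy above the complex of the two partners at B3LYP-D3(BJ)/def2-SVP in the gas phase that comes to 12.7 kcal/mol. Beside that value stands a barrier in electronic energy above the complex of the two partners at ωB97M-V/def2-TZVP//B3LYP-D3(BJ)/def2-SVP in the gas phase that comes to 15.4 kcal/mol. The path has a single stage.

Now take C9-C6 and S4-C3 once more. 50% into the stretch of the path in which the bonds change, the electronic energy at B3LYP-D3(BJ)/def2-SVP in the gas phase stands at 8.9 kcal/mol above the complex of the two partners; C9-C6 is 2.00 Å long (bond order 0.56), S4-C3 is 2.68 Å long (0.44).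

The point at 50% of that stretch is not the path's end: its energy stands 46.7 kcal/mol above the minimum at the product end of the path. The step as a whole has a reaction energy of -37.8 kcal/mol in electronic energy between the minima at the two ends of the path at B3LYP-D3(BJ)/def2-SVP in the gas phase. This step's reaction energy is better taken from ωB97M-V/def2-TZVP, which on the same geometries gives -46.5 kcal/mol.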